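I have one starting structure, `Br[C@@H]1CC=N1`, and two ways out of it. The drawn molecule is a ring of four atoms. With labels it reads `Br[C@@H:5]1[CH2:1][CH:9]=[N:4]1`. Walking round the ring, I meet C5, which carries the bromine, then C1, the methylene carbon, then C9, then N4, and N4 closes back onto C5. The ring's double bond joins C9 and N4.

To open this ring, C1-C5 breaks. That is the one bond I see going. One convention before I count the rest: the bond orders are of Wiberg's kind, in the IAO basis, at B3LYP-D3(BJ)/def2-SVP. C1-C9 rises to a double bond. N4-C5 rises to a double bond. C9-N4 drops to a single bond. The open chain has a vinyl group on the nitrogen and the bromine on the imine carbon.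

Now the fork. Both paths change these same four bonds. What tells them apart is the name of the product: one path ends in the Z-imine, `C=C/N=C\Br`, the other in the E-imine, `C=C/N=C/Br`. I write both out in full. The Z-imine path is `Br[C@@H:5]1[CH2:1][CH:9]=[N:4]1>>Br/[CH:5]=[N:4]\[CH:9]=[CH2:1]`. The E-imine path is `Br[C@@H:5]1[CH2:1][CH:9]=[N:4]1>>Br/[CH:5]=[N:4]/[CH:9]=[CH2:1]`. The labels on the reacting atoms are the same in both.

Three questions stand open. How long is C1-C5 at each transition state? How high is each barrier? Does anything at the transition states go with the gap between the barriers?

I take the Z-imine path now. The saddle point in the calculation has a C1-C5 distance of 2.14 Å at the Z-imine transition state. Next comes the E-imine path. Its optimised structure shows a C1-C5 distance of 2.08 Å at the E-imine transition state. Where along the way do these saddle points stand? The transition state is central in both paths.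

Now the heights. Barriers are counted from the reactant at its lowest located minimum; unless something else is named they are given in electronic energy, in the gas phase, at ωB97M-V/def2-TZVP//B3LYP-D3(BJ)/def2-SVP. I set both paths side by side on that footing. In the calculation, going from the E-imine path to the Z-imine path raises the barrier in electronic energy above the reactant at its lowest located minimum at ωB97M-V/def2-TZVP//B3LYP-D3(BJ)/def2-SVP in the gas phase by 12.0 kcal/mol, from 32.8 kcal/mol to 44.8 kcal/mol. For this ring opening, the E-imine path is favoured over the Z-imine path, of the paths computed.

I turn to the product sides. Here, the reaction energy in electronic energy between the separate, relaxed molecules of the two sides at ωB97M-V/def2-TZVP//B3LYP-D3(BJ)/def2-SVP in the gas phase on the Z-imine path, -7.2 kcal/mol, is lower than that on the E-imine path, -4.8 kcal/mol.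

One more look at the barriers, now from the geometry step. Computed there, the barrier in electronic energy above the reactant at its lowest located minimum at B3LYP-D3(BJ)/def2-SVP in the gas phase on the Z-imine path, 41.0 kcal/mol, is higher than that on the E-imine path, 29.4 kcal/mol.

Does the C1-C5 distance at the transition state go along with the barrier here?

In this pair the lower barrier in electronic energy above the reactant at its lowest located minimum at ωB97M-V/def2-TZVP//B3LYP-D3(BJ)/def2-SVP in the gas phase goes with the shorter C1-C5 distance at the transition state.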